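Which bonds have to be made and broken in `FC(F)(F)C(F)(F)[C@H:4]([C:6]#[CH:9])[O:2][CH:3]=[CH2:8]>>FC(F)(F)C(F)(F)[CH:4]=[C:6]=[CH:9][CH2:8][CH:3]=[O:2]`, and how far does the barrier of this step depend on the kind of calculation?

One bond has to be made, C8-C9, and one has to be broken, O2-C4. The step drawn here, read from left to right, is a propargyl Claisen-type [3,3]-sigmatropic rearrangement to an allene. Let us take the reactant atom by atom. C4 is its stereocentre and carries four different substituents: a hydrogen, the pentafluoroethyl group, the ethynyl group and the oxygen O2. The ethynyl group consists of C6 and C9, joined by a triple bond, with C6 attached to C4 and a hydrogen on C9. O2 links C4 to a vinyl group, in which C3 carries a hydrogen and is joined by a double bond to C8, a methylene end. Reading along the chain, C9, C6, C4, O2, C3 and C8 stand in a row of six atoms, and the two ends of that row, C9 and C8, are the atoms that become bonded. O2-C4 is the bond at the middle of the row. At the saddle point the reacting atoms form a ring of six atoms. Four further bonds change order. C3-O2 rises to a double bond and C8-C3 drops to a single bond. C4-C6 rises to a double bond, and C6-C9 goes from triple to double. The product has a new aldehyde group at C3, with O2 as its oxygen, and a new allene made up of C4, C6 and C9, in which C4 bears a hydrogen and the pentafluoroethyl group and C9 bears a hydrogen and the methylene C8.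

On geometries from B3LYP-D3(BJ)/def2-SVP throughout: electronic energies in the gas phase, with barriers from the reactant at its lowest located minimum. Between M06-2X/def2-TZVP and ωB97M-V/def2-TZVP this step's barrier moves by -0.7 kcal/mol: from 31.0 kcal/mol to 30.3 kcal/mol. Its class, 112 steps computed alike, has a median of -1.2 kcal/mol for that change, with eight of ten from -1.8 kcal/mol to -0.9 kcal/mol: this step lies over the upper end of that span. The barrier at M06-2X/def2-TZVP with the class's median added came within 0.6 kcal/mol of the barrier at ωB97M-V/def2-TZVP in eight of ten or more of these steps: allow for as much on a next step of the class. For this step the sum is 29.8 kcal/mol and the barrier at ωB97M-V/def2-TZVP 30.3 kcal/mol: 0.5 kcal/mol apart, within the allowance; the allowance is the longer of the span's two sides, so a step beyond the span's nearer end can still lie within the allowance; without the median added the miss is 0.7 kcal/mol; this step is one of the 112 steps counted.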